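`CC(C)/[CH:2]=[S+:4]/[O-:7].C[CH:6]=[CH2:5]`

Notes on this one, for later. The sulfine carbon C2 carries an isopropyl group and one hydrogen, and its other neighbour is S4, which holds O7 at the far end. On the alkene, C6 carries the methyl group and C5 is a bare methylene end. The step as drawn: `CC(C)/[CH:2]=[S+:4]/[O-:7].C[CH:6]=[CH2:5]>>CC(C)[C@H:2]1[S:4][O:7][CH2:5][C@@H:6]1C`. The step drawn here, read from left to right, is a 1,3-dipolar cycloaddition of a sulfine (a thiocarbonyl oxide) to an alkene. Reading the drawing, C2-C6 and O7-C5 form in the same step, and C2-S4 and C6-C5 each drop to a single bond. The product is a five-membered ring with sulfur and oxygen side by side, and the isopropyl and methyl groups stand on neighbouring ring carbons. The saddle point studied here is the exo one.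

How high is the climb, judging from the structures alone? The forecaster reasoned that the sulfine should be a soft dipole of weak polarity. It reasoned that propene should be an unactivated partner with nothing to narrow the gap between the reacting orbitals. The forecaster thought the isopropyl group on C2 and the methyl group on C6 should add some cost at the forming bond. From these points one would expect a barrier of the kind two unactivated partners would give.

And the energy released? The forecaster expected two new single bonds at the cost of two pi bonds to pay back strongly, but it reasoned that the sulfur-oxygen single bond in the ring and the lost charge separation should trim the gain.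

Now the calculation. For everything below, barriers are counted from the separated molecules; unless something else is named they are given in electronic energy, in the gas phase, at ωB97M-V/def2-TZVP//B3LYP-D3(BJ)/def2-SVP. The exo saddle point has a barrier of 22.5 kcal/mol in electronic energy above the separated molecules at ωB97M-V/def2-TZVP//B3LYP-D3(BJ)/def2-SVP in the gas phase. The blind forecast of 21.0 kcal/mol for the barrier in electronic energy above the separated molecules at ωB97M-V/def2-TZVP//B3LYP-D3(BJ)/def2-SVP in the gas phase came out 1.5 kcal/mol too low, which counts as a hit.

How much does this climb depend on the method? Keeping the structures of the saddle point and of the minima on both sides as B3LYP-D3(BJ)/def2-SVP gave them, the barrier in electronic energy above the separated molecules in the gas phase is 11.6 kcal/mol at B3LYP-D3(BJ)/def2-SVP, 11.8 kcal/mol at B3LYP-D3(BJ)/6-31G(d), 22.0 kcal/mol at M06-2X/def2-TZVP, 18.9 kcal/mol at ωB97X-D/6-311+G(d,p) and 22.5 kcal/mol at ωB97M-V/def2-TZVP. Taking the shifts one at a time, in electronic energy in the gas phase, the change from B3LYP-D3(BJ)/def2-SVP to B3LYP-D3(BJ)/6-31G(d)//B3LYP-D3(BJ)/def2-SVP moves the barrier, counted from the separated molecules, by 0.2 kcal/mol, which counts as about the same. Next, in electronic energy in the gas phase, the change from B3LYP-D3(BJ)/def2-SVP to M06-2X/def2-TZVP//B3LYP-D3(BJ)/def2-SVP raises the barrier, counted from the separated molecules, by 10.4 kcal/mol. Then, in electronic energy in the gas phase, the change from B3LYP-D3(BJ)/def2-SVP to ωB97X-D/6-311+G(d,p)//B3LYP-D3(BJ)/def2-SVP raises the barrier, counted from the separated molecules, by 7.3 kcal/mol.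

Where does the step lead? The path ends with a -31.1 kcal/mol reaction energy in electronic energy between the minima at the two ends of the path at ωB97M-V/def2-TZVP//B3LYP-D3(BJ)/def2-SVP in the gas phase. Beside that stands a -36.7 kcal/mol reaction energy in electronic energy between the minima at the two ends of the path at B3LYP-D3(BJ)/def2-SVP in the gas phase. Then comes a -35.3 kcal/mol reaction energy in electronic energy between the separate, relaxed molecules of the two sides at ωB97M-V/def2-TZVP//B3LYP-D3(BJ)/def2-SVP in the gas phase. The blind forecast of -22.0 kcal/mol for the reaction energy in electronic energy between the separate, relaxed molecules of the two sides at ωB97M-V/def2-TZVP//B3LYP-D3(BJ)/def2-SVP in the gas phase came out 13.3 kcal/mol too high.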